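`O=[C:5]=[CH:6]Br.COC(=O)OC[CH:3]=[O:9]`

Let us start with the bonds. Two have to form: C6-C3 and C5-O9. C6-C5 drops to a single bond, and C3-O9 drops to a single bond.

Now we put the atoms on the board. In the ketene `O=[C:5]=[CH:6]Br`, C5 carries its own oxygen, while C6 carries the bromine and one hydrogen. In the aldehyde `COC(=O)OC[CH:3]=[O:9]`, C3 carries one hydrogen and is double-bonded to O9, and a methylene links C3 to the methyl carbonate group. We trace the new connections round: C3 to C6, C6 to C5, C5 to O9, O9 back to C3. The product `COC(=O)OC[C@H]1OC(=O)[C@H]1Br` has a four-membered ring of three carbons and one oxygen. The bromine stays on its carbon, the carbonate side chain stays on its carbon, and the ring carbon that came from the ketene keeps a carbonyl oxygen.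

The saddle point and the minima on both sides are optimised at B3LYP-D3(BJ)/def2-SVP, and each other level we bring in is a single point on those geometries. How high is this saddle point? How far does that number differ from one level to the next? The level is B3LYP-D3(BJ)/def2-SVP in the gas phase and the energies are given in electronic energy, unless something else is named; a barrier is counted from the separated molecules.

We take the basis set to begin with. With a second basis set on the board, the calculation tells us that set against B3LYP-D3(BJ)/def2-SVP, B3LYP-D3(BJ)/def2-TZVP//B3LYP-D3(BJ)/def2-SVP raises the barrier, counted from the separated molecules, by 2.6 kcal/mol, both in electronic energy in the gas phase. Now we swap the functional and return to the basis set of the geometry: set against B3LYP-D3(BJ)/def2-SVP, PBE0-D3(BJ)/def2-SVP//B3LYP-D3(BJ)/def2-SVP lowers the barrier, counted from the separated molecules, by 1.4 kcal/mol, both in electronic energy in the gas phase.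

With both shifts written down, we turn to the heights themselves, beginning at the level of the geometry: the barrier in electronic energy above the separated molecules in the gas phase, always with the saddle point and the minima on both sides as optimised at B3LYP-D3(BJ)/def2-SVP, comes to 14.8 kcal/mol at B3LYP-D3(BJ)/def2-SVP, 17.5 kcal/mol at B3LYP-D3(BJ)/def2-TZVP and 13.4 kcal/mol at PBE0-D3(BJ)/def2-SVP.

One question is still open on the board: what separates the two starting molecules from the finished ring? At the level of the geometry, the calculation arrives at a -36.2 kcal/mol reaction energy in electronic energy between the separate, relaxed molecules of the two sides at B3LYP-D3(BJ)/def2-SVP in the gas phase. With the second basis set, we write down a -31.0 kcal/mol reaction energy in electronic energy between the separate, relaxed molecules of the two sides at B3LYP-D3(BJ)/def2-TZVP//B3LYP-D3(BJ)/def2-SVP in the gas phase. Our third entry, with the second functional, is a -44.0 kcal/mol reaction energy in electronic energy between the separate, relaxed molecules of the two sides at PBE0-D3(BJ)/def2-SVP//B3LYP-D3(BJ)/def2-SVP in the gas phase.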